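Let us put the bromo reaction on the board and read the groups off it before anything else: `C[c:3]1[n:8][n:5][cH:7][n:6][n:1]1.C[C:4]#[C:9]Br>>C[C@@:3]12[N:8]=[N:5][C@@H:7]([N:6]=[N:1]1)[C:9](Br)=[C:4]2C`. The ring of `C[c:3]1[n:8][n:5][cH:7][n:6][n:1]1` has six atoms, four of them nitrogen. Its two carbons are C3, which carries a methyl group, and C7, which carries a hydrogen. Going round the ring from C3 we pass N8, N5, C7, N6 and N1. The partner `C[C:4]#[C:9]Br` has a methyl group on C4 and bromine on C9. In the ethyl member, `C[c:3]1[n:8][n:5][cH:7][n:6][n:1]1.CC[C:9]#[C:4]C>>CC[C:9]1=[C:4](C)[C@@:3]2(C)[N:8]=[N:5][C@@H:7]1[N:6]=[N:1]2`, the partner `C[C:4]#[C:9]CC` has the same methyl group on C4 and an ethyl group on C9.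

Two bonds form, C3-C4 and C7-C9. We draw the bromo product as `C[C:4]1=[C:9](Br)[C@H:7]2[N:5]=[N:8][C@:3]1(C)[N:1]=[N:6]2`. There C3 and C7 are joined by three bridges of two atoms each: N8 and N5, N1 and N6, C4 and C9. N1-N6, N8-N5 and the former triple bond C4-C9 stand as double bonds in that drawing, and C3-N1, C3-N8, N5-C7 and N6-C7 as single bonds. The one change between our two reactions, bromine against ethyl, sits directly on a reacting atom, C9, an end of the new bond C7-C9.

The forecaster reasoned that such an electron-poor ring would respond mainly to how readily the alkyne could donate into it. An ethyl group on C9 should be a mild donor, and that should help the alkyne engage the ring. Bromine on C9 should pull density out of the triple bond, and its lone pairs should push back only weakly. The forecaster expected the ethyl member to have the lower barrier and guessed a figure for the gap between the two.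

Energies are given in electronic energy at ωB97M-V/def2-TZVP//B3LYP-D3(BJ)/def2-SVP in the gas phase and a barrier is counted from the separated molecules, unless something else is named. On the order of the two members, the blind forecast that the ethyl member would have the lower barrier holds: the barrier in electronic energy above the separated molecules at ωB97M-V/def2-TZVP//B3LYP-D3(BJ)/def2-SVP in the gas phase for the ethyl member, 18.8 kcal/mol, is lower than that for the bromo member, 20.9 kcal/mol. The blind forecast of 2.0 kcal/mol for the gap by which the ethyl member would lie below the other, both barriers taken in electronic energy above the separated molecules at ωB97M-V/def2-TZVP//B3LYP-D3(BJ)/def2-SVP in the gas phase, came out 0.1 kcal/mol too small, which counts as a hit.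

Put bromine in place of the ethyl group on C9 and the barrier in electronic energy above the separated molecules at ωB97M-V/def2-TZVP//B3LYP-D3(BJ)/def2-SVP in the gas phase of the bromo member lies 2.1 kcal/mol above that of the ethyl member.

Now we turn to the two transition states, and we agree on our terms: charges are IAO charges and bond orders are Wiberg bond orders in the IAO basis, at B3LYP-D3(BJ)/def2-SVP. As for the place on the path, the transition state is early in both members. Next come the progress of the new bonds and the charges on the reacting carbons. The two members are about the same in the mean share of their change in bond order that the two forming bonds have made, the charge on C3, the charge on C7, the charge on C4 and the synchronicity, all at the transition state.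

We circle C9, the atom that carries the change, and compare its charge in the two members. The charge on C9 at the transition state of the ethyl member, -0.03 e, is more positive than that at the transition state of the bromo member, -0.18 e.

Where does each reaction end? The reaction energy in electronic energy between the separate, relaxed molecules of the two sides at ωB97M-V/def2-TZVP//B3LYP-D3(BJ)/def2-SVP in the gas phase for the bromo member, -43.3 kcal/mol, is lower than that for the ethyl member, -37.8 kcal/mol.

One more pair of barriers goes on the board, taken with the method that gave the geometries: the barrier in electronic energy above the separated molecules at B3LYP-D3(BJ)/def2-SVP in the gas phase for the bromo member, 16.4 kcal/mol, is higher than that for the ethyl member, 14.7 kcal/mol.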